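`CC[S@@:9](=O)[O:1][CH2:2][C:6]#[C:4]C#N`

C4-S9 has to be made and C2-O1 has to be broken in `CC[S@@:9](=O)[O:1][CH2:2][C:6]#[C:4]C#N>>CC[S@@:9](=O)(=[O:1])[C:4](C#N)=[C:6]=[CH2:2]`. The step drawn here, read from left to right, is a [2,3] rearrangement of a propargyl sulfinate to an allenyl sulfone. The left side is an open-chain ester of a sulfinic acid. S9 carries an ethyl group, a doubly bonded oxygen and O1, and O1 is singly bonded to the methylene carbon C2. C2 is joined to C6, and C6 is one end of a carbon-carbon triple bond to C4. C4 carries a cyano group. Read from sulfur along this chain, the atoms run S9, O1, C2, C6, C4, so the new bond joins the two ends of a five-atom chain. The right side is a sulfone with an allene on it. S9 now carries the ethyl group and two doubly bonded oxygens, one of them O1, and its fourth bond goes to C4. C4 holds the sulfone sulfur and the cyano group on one carbon. O1-S9 rises to a double bond. C4-C6 drops to a double bond. C6-C2 rises to a double bond, which leaves C6 as the middle carbon of the allene, with two double bonds, and C2 as a methylene end with its two hydrogens. A reaction energy is the difference between the reactant and the product, each at its lowest located minimum; the comparison is of electronic energies in the gas phase; the two levels differ in how the energy is computed, not in the structures: the geometries are those of B3LYP-D3(BJ)/def2-SVP. At B3LYP-D3(BJ)/def2-SVP this step's reaction energy is 5.1 kcal/mol; at B3LYP-D3(BJ)/def2-TZVP it is -10.5 kcal/mol; the shift is -15.6 kcal/mol; so the reaction energy changes sign with the level. In this class, with 78 steps counted, the median shift is -14.3 kcal/mol, with eight of ten between -15.3 kcal/mol and -13.1 kcal/mol; this step is among those counted and lies under that span. For a further step in this class, take 14.3 kcal/mol off its reaction energy at B3LYP-D3(BJ)/def2-SVP to estimate the one at B3LYP-D3(BJ)/def2-TZVP, give or take 1.2 kcal/mol, as far as that span reaches from the median; what the margin covers is the shift's spread among the counted steps, not the error of either level. On this step: 5.1 kcal/mol less 14.3 kcal/mol gives -9.2 kcal/mol; the calculation at B3LYP-D3(BJ)/def2-TZVP has -10.5 kcal/mol, 1.3 kcal/mol away, outside the margin.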